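In the reaction `C[C:8]1=[CH:5][C:6](=O)[C@@:9]1(C)c1cccnc1>>C/[C:8]([CH:5]=[C:6]=O)=[C:9](/C)c1cccnc1`, C6-C9 is the one bond that has to be broken, and every other bond that changes joins atoms already linked. As drawn, from left to right, this step is an electrocyclic ring opening of a cyclobutenone to a vinylketene. The reactant holds a four-membered ring of four carbon atoms, linked in the sequence C8, C5, C6, C9. C8 carries a methyl group and is double-bonded to C5, which carries the one hydrogen on this ring. C6 is the carbonyl carbon: it has a double bond to its oxygen and single bonds to C5 and C9. C9 is the saturated ring atom and the one stereocentre of the molecule. It bears a methyl group and a pyridine ring, attached through the carbon two bonds from the ring nitrogen, and its two remaining bonds run to C6 and C8. The pyridine ring, both methyl groups and the oxygen on C6 have the same bonds on both sides of the arrow. C6-C9 breaks, and the four-membered ring opens. C6-C5 rises to a double bond, C8-C9 rises to a double bond, and C5-C8 drops to a single bond. In the product, C6 bears two double bonds, one to oxygen and one to C5, and C5 has its hydrogen and a single bond to C8. C9 now bears its methyl group, the pyridine ring and a double bond to C8, and the product has no tetrahedral stereocentre. As drawn, the two methyl groups stand on opposite sides of the C8-C9 double bond. Counted from the minimum at the reactant end of the path; in this class one molecule passes through the saddle point; all at B3LYP-D3(BJ)/def2-SVP in the gas phase, the geometries and harmonic frequencies too. Added here is the change in zero-point energy, the energy that a molecule's vibrations keep even at absolute zero. This reaction's barrier: 24.5 kcal/mol in electronic energy, 23.0 kcal/mol with zero-point energy; the correction is -1.5 kcal/mol. In the 96 reactions counted for this class the median correction is -1.6 kcal/mol, four in five from -1.8 kcal/mol to -1.4 kcal/mol. Among these reactions a correction of -1.6 kcal/mol brought the electronic barrier to the one with zero-point energy, within a margin of 0.2 kcal/mol, in at least four cases in five. For this reaction the median correction gives 22.9 kcal/mol, the computed barrier 23.0 kcal/mol: a gap of 0.1 kcal/mol, inside the margin.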